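Look at what sits on the reacting atoms in this reaction: `C1COC([C:1]([CH2:6][CH2:3][CH:5]=[CH2:8])=[CH2:9])O1>>C1COC([C:1](=[CH2:6])[CH2:9][CH2:8][CH:5]=[CH2:3])O1`. C1 carries the one substituent of the chain, a dioxolane ring joined through its carbon between the two oxygens. That ring has five members: two oxygens and three carbons. Besides the substituent, C1 holds two further carbons: C9, a terminal methylene joined by a double bond, and C6, a methylene joined by a single bond. From C6 the chain runs on to C3, another methylene, then to C5, which bears one hydrogen, and it ends at C8, a terminal methylene double-bonded to C5.

What kind of skeleton is that? Count along it from C9 to C8 and you get six carbons in a row, with a double bond at each end and the two methylene carbons C6 and C3 in the middle.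

Now read the right-hand side. C1 still carries the dioxolane ring, but C6 is the terminal methylene on its double bond, and C9 is a methylene joined to C8. Which bonds have changed? C8-C9 forms, joining the two ends of the chain. C3-C6 breaks, and that is the single bond in the middle of it. C5-C3 rises to a double bond, and C6-C1 rises to a double bond as well. C8-C5 drops to a single bond, and so does C1-C9. No bond of the dioxolane ring changes.

Now strip the labels: the reactant `C=CCCC(=C)C1OCCO1` and the product `C=CCCC(=C)C1OCCO1` are one and the same compound. C6 and C9 have traded places, and so have C3 and C8, while C1 and C5 keep theirs. And where do the two ends of the chain meet? At the saddle point the reacting atoms form a ring of six atoms, in a chair.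

No structure was relaxed in a solvent: each number there rests on single points at the gas-phase geometries and is set against the gas phase; energies are electronic, at B3LYP-D3(BJ)/def2-SVP, the barrier counted from the minimum at the reactant end of the path; 0.5 kcal/mol or less counts as about the same. The calculation arrives at a barrier of 32.2 kcal/mol in the gas phase. In acetonitrile the barrier moves down 0.1 (conductor-like model) and down 0.5 (SMD), in toluene down 0.1 and down 0.4, in kcal/mol: all four lie within 0.5 and count as about the same as in the gas phase. The charges are IAO charges. The labelled atoms are C1, C3, C5, C6, C8 and C9, the six carbons of the chain as drawn, and at them C8-C9 forms, C3-C6 breaks, C5-C3 and C6-C1 rise to double bonds, and C8-C5 and C1-C9 drop to single bonds. Signs aside, the labelled atoms bear about as much charge at the transition state as at the reactant end of the path: within 0.10 e. Of every 100 of the 8,461 steps computed alike whose labelled atoms bear about as much charge, signs aside, at the transition state, within 0.10 e, acetonitrile in the conductor-like model lowers the barrier in 54, leaves it about the same in 33 and raises it in 13: this step is one of the 33 with about the same barrier; in SMD acetonitrile leaves this step's barrier about the same.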